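A: Take this one: `Cc1nc2cc(Br)ccc2nc1Nc1ccc(S(=O)(=O)[N:5]2[CH2:2][CH2:3][CH2:1][CH2:6][CH2:4]2)cc1`. Start at the far end, the quinoxaline, with a bromine on its benzo ring and, on its pyrazine ring, a methyl group beside the amino bridge.

B: That bridge nitrogen carries a benzene ring, and para to it sits a sulfonyl group. The sulfur is bonded to N5, and N5 belongs to the saturated ring at this end of the molecule.

A: Energies and coordinates were obtained with OrbMol v2, which is a neural network potential.

B: Then walk around that ring: N5-C2, C2-C3, C3-C1, C1-C6, C6-C4, and C4 back to N5. C2 and C4 flank N5, and C1 sits opposite it across the ring. Every ring carbon carries only hydrogens.

A: What happens here is a piperidine ring passing out of its chair.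

B: The sulfonyl group sits on N5, and the whole aryl tail hangs from that atom. The drawing leaves some things open. Which shapes does the ring pass between? Does N5 keep its pyramid or open out?

A: The two minima are a chair and a twist-boat. The sum of the three bond angles at N5 moves from about 345° through 357° at the top of the barrier to about 355°.

B: And how deep does the ring's pucker go along the way?

A: The ring's puckering amplitude moves from 0.57 Å through 0.60 Å at the top of the barrier to 0.73 Å.

B: What does the climb cost?

A: Barriers count from the starting form, in gas-phase electronic energy.

B: The path crosses a 9.9 kcal/mol barrier.

A: The path was traced from a single starting conformer.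

B: Where does the end lie against the start?

A: The end lies 5.7 kcal/mol above the start. The twist-boat faces a barrier of 4.2 kcal/mol for the way back.

B: The potential imitates ωB97M-V in def2-TZVPD.

A: And the other chair, on the far side of the twist-boat?

B: This is the first leg of a ring inversion; the way on to the other chair was not computed.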